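How far has the breaking ring bond stretched when this step reaches its saddle point? I start from the drawing: `CC(=O)O[C@@:5]1(C)[CH:4]=[CH:1][C:7]1=O>>CC(=O)O/[C:5](C)=[CH:4]/[CH:1]=[C:7]=O`. As drawn, from left to right, this step is an electrocyclic ring opening of a cyclobutenone to a vinylketene.

I read the left side first. The reactant holds a four-membered ring. Its atoms are C5, C4, C1 and C7. C7 carries the ketone oxygen. C5 carries a methyl group and the acetate group, bound through an oxygen. Now I read the right side. C7-C5 breaks. No new bond forms. C4-C5 rises to a double bond. C1-C4 drops to a single bond. C7-C1 rises to a double bond. That leaves me with questions. How long is the breaking bond at the saddle point? How far has each bond travelled there? What happens to the charge at the two ends of the breaking bond? How high is the climb, and where does the step end?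

I take the length first. The calculation has C7-C5 at 1.59 Å at the reactant end of the path, then C7-C5 at 2.13 Å at the transition state. That settles my opening question.

Now I need a measure of progress. By bond order is meant the Wiberg bond order in the IAO basis, by charge the IAO charge, at B3LYP-D3(BJ)/def2-SVP. The breaking bond carries a bond order of 0.38 for C7-C5 at the transition state. The other three bonds show a bond order of 1.34 for C7-C1, a bond order of 1.31 for C4-C5 and a bond order of 1.42 for C1-C4. C7-C5 stands at 61% of its change in bond order. I can place the saddle point now: the transition state is late.

Next I check the charges. I read C5 with a charge of 0.17 e at the reactant end of the path and C7 with a charge of 0.37 e. Then I read C5 with a charge of 0.11 e at the transition state and C7 with a charge of 0.38 e.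

I turn to the energy. The level is ωB97M-V/def2-TZVP//B3LYP-D3(BJ)/def2-SVP in the gas phase, the energies are given in electronic energy and a barrier is counted from the minimum at the reactant end of the path, unless something else is named. The path runs in one stage. The step faces a 27.9 kcal/mol barrier in electronic energy above the minimum at the reactant end of the path at ωB97M-V/def2-TZVP//B3LYP-D3(BJ)/def2-SVP in the gas phase. The vinylketene end of the step comes with a reaction energy of -0.4 kcal/mol in electronic energy between the minima at the two ends of the path at ωB97M-V/def2-TZVP//B3LYP-D3(BJ)/def2-SVP in the gas phase.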